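`[Rh+2:2]<-1<-2<-3<-4(<-[c]5(C)[c]4([c]3([c-]1([c]52C)C)C)C)([O:3]C(C(C)(C)C)=[O:4])<-[n:6]1c(C[OH:7])cc2c(c1-c1[cH:5]cccc1)cc(Cl)cc2`

The organic partner is a chloro-substituted isoquinoline that sits on rhodium through N6, with a hydroxymethyl group on the ring carbon at one side of N6 and a phenyl ring, carrying C5 at its ortho position, on the carbon at the other side. The step reads: `[Rh+2:2]<-1<-2<-3<-4(<-[c]5(C)[c]4([c]3([c-]1([c]52C)C)C)C)([O:3]C(C(C)(C)C)=[O:4])<-[n:6]1c(C[OH:7])cc2c(c1-c1[cH:5]cccc1)cc(Cl)cc2>>[Rh+2:2]1<-2<-3<-4<-5(<-[n:6]6c(c7cc(Cl)ccc7cc6C[OH:7])-c6[c:5]1cccc6)(<-[O:3]=C(C(C)(C)C)[OH:4])<-[c]1([c]2(C)[c]3([c]5([c-]41C)C)C)C`. The step is a carbon-hydrogen cleavage at rhodium in which a bound carboxylate takes the hydrogen. By the drawing, Rh2-C5 and H5-O4 form, and C5-H5 breaks. At the start Rh2 holds pentamethylcyclopentadienyl and pivalate. At the start C5 touches Rh2, a contact that is not drawn. The whole is a singly charged cation, treated without a counterion. The source of the geometries and energies is a neural network potential named OrbMol v2.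

The forecaster worked blind, with the structures, the kind of step and a remark on the starting form before it, and no number. It took the methylated ring to leave the cationic metal electron-rich yet electrophilic, with N6 anchoring the substrate and C5 already leaning on the metal. With the pivalate held through O3 alone, O4 stayed free, basic and near H5, so the forecaster reasoned that most of the cost of opening the carboxylate and bringing up the arene had been paid at the start, leaving mainly a proton transfer and a barrier well under those seen from chelated resting states. Some cost remained, it judged, as the aryl had to rotate towards the plane of the isoquinoline against the peri hydrogen of the fused ring. For the product it weighed a strong metal-aryl bond and a neutral acid held through its carbonyl O3 against the lost carboxylate bond, and it counted the weak contacts of the new acid proton and the hydroxymethyl spectator as minor, which left a balance tilted gently downhill. It pictured a fairly central saddle with the metal-carbon bond already well developed.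

The calculation follows the three forms along the path. Rh2-C5 runs from 2.61 Å in the reactant form to 2.19 Å at the saddle and to 2.02 Å in the product form. In the reactant form C5-H5 is 1.09 Å, at the transition state 1.29 Å. At the transition state H5-O4 is 1.38 Å, in the product form 0.98 Å. The guess of 2.20 Å for Rh2-C5 at the transition state turned out 0.01 Å too long, and the guess for C5-H5 in the transition structure, 1.36 Å, was 0.07 Å too long. At the saddle point Rh2-O3 reads 2.11 Å; it is 2.08 Å in the reactant form and 2.19 Å in the product form. The angle C5-H5-O4 is 163° at the saddle, and the angle O3-Rh2-C5 measures 101° at the saddle. The angle N6-Rh2-C5 is 75° in the transition structure and 78° in the product form. As for the hydroxymethyl arm, at the saddle point H7···O3 comes to 1.9 Å; it is 2.0 Å in the reactant form and 2.0 Å in the product form.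

OrbMol v2 approximates ωB97M-V/def2-TZVPD; a small network taught at this level on similar steps corrected the electronic energies. The barrier is counted from the form with one free carboxylate arm, not from the chelate. The measure is gas-phase electronic energy, from the starting minimum. The step has a 14.3 kcal/mol barrier. The barrier belongs to one initial conformer. For the barrier the forecast came to 9.0 kcal/mol, 5.3 kcal/mol too low. The step ends 4.8 kcal/mol below its start. The guess of -3.0 kcal/mol for the end minus the start was 1.8 kcal/mol too high. Zero-point energy is not part of the electronic energies, and a hydrogen moves in this step.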